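Bonds to make and break, by atom label, in `[CH:9]#[N+:2][NH-:5].COC(=O)[CH:1]=[CH2:4]>>COC(=O)[C@H:1]1[CH:9]=[N:2][NH:5][CH2:4]1`.

As drawn, from left to right, this step is a 1,3-dipolar cycloaddition of a nitrile imine to an alkene.

C9-C1 and N5-C4 are the two bonds to make, and no pair of bonded atoms comes apart. The nitrile imine is a three-atom chain running from C9 through N2 to N5: C9 carries one hydrogen and a triple bond to N2, N2 has the formal plus charge, and N5 carries one hydrogen and the formal minus charge. Its partner is methyl acrylate, with a C1-C4 double bond; C1 carries the methyl ester group and one hydrogen, and C4 is a methylene end. The right side is one neutral molecule, a five-membered ring running C1, C9, N2, N5, C4. In that ring C1-C4 is a single bond and C9-N2 is a double bond. C1 is a stereocentre there, drawn as one configuration.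

The two levels differ in how the energy is computed, not in the structures: the geometries are those of B3LYP-D3(BJ)/def2-SVP; reaction energies are differences between the separate, relaxed molecules of the two sides; all energies are electronic energies in the gas phase. For this step the calculation gives a reaction energy of -61.4 kcal/mol at B3LYP-D3(BJ)/def2-SVP and of -66.2 kcal/mol at ωB97M-V/def2-TZVP: the reaction energy shifts by -4.8 kcal/mol. Among the 323 steps counted for this class, the shift has its median at -5.1 kcal/mol; -6.4 kcal/mol to -2.9 kcal/mol holds eight of ten; among those counted, this step lies inside that span. With a further step of this class in hand, take 5.1 kcal/mol off the value at B3LYP-D3(BJ)/def2-SVP, and the result estimates that step's reaction energy at ωB97M-V/def2-TZVP, with a margin of 2.2 kcal/mol, as far as that span reaches from the median; what the margin covers is the shift's spread among the counted steps, not the error of either level. On this step: -61.4 kcal/mol less 5.1 kcal/mol gives -66.5 kcal/mol; at ωB97M-V/def2-TZVP the calculation gives -66.2 kcal/mol; the difference, 0.3 kcal/mol, is inside the margin.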